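In `CC[C@:1]1(c2ccco2)[CH2:5][C:2](=O)[O:8]1>>CC[C:1](c1ccco1)=[O:8].O=[C:2]=[CH2:5]`, the carbon C1 carries an ethyl group and a furan ring, bonded through the carbon next to the furan oxygen. C1 is also bonded to the ring oxygen O8 and to the methylene carbon C5. C5 is joined to the carbonyl carbon C2, and C2 is bonded to O8, which closes the ring. The lactone ring as drawn has four members. The step drawn here, read from left to right, is a [2+2] cycloreversion of a beta-lactone to a ketene and a carbonyl compound. The bonds C5-C1 and O8-C2 break, while C1-O8 rises to a double bond and C5-C2 rises to a double bond.

The forecaster reasoned that the furan ring on C1 would stabilise positive character building at that carbon, and that the ethyl group would add a little further stabilisation. The forecaster expected a barrier lowered somewhat by the furan ring. It reasoned that opening the ring and gaining two pi bonds would roughly balance the loss of two sigma bonds. Conjugation of the new carbonyl with the furan ring should also favour the product. It expected the products to lie somewhat above the reactant in electronic energy.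

How high is the saddle point? Energies are given in electronic energy at ωB97M-V/def2-TZVP//B3LYP-D3(BJ)/def2-SVP in the gas phase, unless something else is named, and a barrier is counted from the reactant at its lowest located minimum. For this step the calculation gives a barrier in electronic energy above the reactant at its lowest located minimum at ωB97M-V/def2-TZVP//B3LYP-D3(BJ)/def2-SVP in the gas phase that comes to 53.0 kcal/mol. The blind forecast of 36.0 kcal/mol for the barrier in electronic energy above the reactant at its lowest located minimum at ωB97M-V/def2-TZVP//B3LYP-D3(BJ)/def2-SVP in the gas phase lies 17.0 kcal/mol under the calculated value. The path also has a minimum of its own at the reactant end. That count yields a barrier in electronic energy above the minimum at the reactant end of the path at ωB97M-V/def2-TZVP//B3LYP-D3(BJ)/def2-SVP in the gas phase that comes to 53.0 kcal/mol.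

The next question concerns the method applied to one fixed set of structures. Keeping the structures of the saddle point and of the minima on both sides as B3LYP-D3(BJ)/def2-SVP gave them, the barrier in electronic energy above the reactant at its lowest located minimum in the gas phase is 44.5 kcal/mol at B3LYP-D3(BJ)/def2-SVP, 44.8 kcal/mol at B3LYP/6-31G(d), 51.0 kcal/mol at M06-2X/def2-TZVP, 55.3 kcal/mol at ωB97X-D/def2-SVP and 53.0 kcal/mol at ωB97M-V/def2-TZVP. Each alternative can then be set against the method that supplied the geometries. Going from B3LYP-D3(BJ)/def2-SVP to B3LYP/6-31G(d)//B3LYP-D3(BJ)/def2-SVP, in electronic energy in the gas phase, moves the barrier, counted from the reactant at its lowest located minimum, by 0.2 kcal/mol, which counts as about the same. Going from B3LYP-D3(BJ)/def2-SVP to M06-2X/def2-TZVP//B3LYP-D3(BJ)/def2-SVP, in electronic energy in the gas phase, raises the barrier, counted from the reactant at its lowest located minimum, by 6.5 kcal/mol. Going from B3LYP-D3(BJ)/def2-SVP to ωB97X-D/def2-SVP//B3LYP-D3(BJ)/def2-SVP, in electronic energy in the gas phase, raises the barrier, counted from the reactant at its lowest located minimum, by 10.7 kcal/mol.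

The continuum media come last, two descriptions for each of two solvents. Going from the gas phase to a conductor-like polarizable continuum model of acetonitrile at B3LYP-D3(BJ)/def2-SVP, in electronic energy, moves the barrier, counted from the reactant at its lowest located minimum, by 0.7 kcal/mol, which counts as about the same. Going from the gas phase to the SMD (solvation model based on density) continuum model of acetonitrile at B3LYP-D3(BJ)/def2-SVP, in electronic energy, moves the barrier, counted from the reactant at its lowest located minimum, by 0.1 kcal/mol, which counts as about the same. Going from the gas phase to a conductor-like polarizable continuum model of toluene at B3LYP-D3(BJ)/def2-SVP, in electronic energy, moves the barrier, counted from the reactant at its lowest located minimum, by 0.3 kcal/mol, which counts as about the same. Going from the gas phase to the SMD (solvation model based on density) continuum model of toluene at B3LYP-D3(BJ)/def2-SVP, in electronic energy, moves the barrier, counted from the reactant at its lowest located minimum, by 0.4 kcal/mol, which counts as about the same.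

The step leads to the ketone `CCC(=O)c1ccco1` and the ketene `C=C=O`. For this outcome the calculation places a reaction energy of 22.9 kcal/mol in electronic energy between the minima at the two ends of the path at ωB97M-V/def2-TZVP//B3LYP-D3(BJ)/def2-SVP in the gas phase. A second figure is a reaction energy of 18.4 kcal/mol in electronic energy between the minima at the two ends of the path at B3LYP-D3(BJ)/def2-SVP in the gas phase. A third figure is a reaction energy of 26.4 kcal/mol in electronic energy between the separate, relaxed molecules of the two sides at ωB97M-V/def2-TZVP//B3LYP-D3(BJ)/def2-SVP in the gas phase. The blind forecast of 4.0 kcal/mol for the reaction energy in electronic energy between the separate, relaxed molecules of the two sides at ωB97M-V/def2-TZVP//B3LYP-D3(BJ)/def2-SVP in the gas phase lies 22.4 kcal/mol under the calculated value.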